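`COC/[C:2](=[N:1]\C)[C:3](C)=[N+:6]=[N-:9]>>COC[c:2]1[n:1](C)[n:9][n:6][c:3]1C`

`CC/[C:2](=[N:1]\C)[C:3](C)=[N+:6]=[N-:9]>>CC[c:2]1[n:1](C)[n:9][n:6][c:3]1C`

The two reactions shown share their class: either one, taken from left to right as drawn, is a ring closure of an alpha-diazoimine to a 1,2,3-triazole.

The one change between the two structures is the group on C2: a methoxymethyl group in the methoxymethyl member, an ethyl group in the ethyl member. Left-hand side of each reaction: an open chain in which C2 is the imine carbon, double-bonded to N1 and single-bonded to C3, and C3 carries the diazo unit, N6 with a formal plus charge and terminal N9 with a formal minus charge. Right-hand side of each: a triazole with no formal charges. It is a five-membered ring. Its ring atoms run N1, N9, N6, C3, C2, and back to N1. New on the right is the N1-N9 bond, which closes the ring. That is the one bond that forms, and no pair of bonded atoms comes apart. In the drawing, N1-C2 and C3-N6 drop to single bonds and C2-C3 rises to a double bond. The varied group is bonded to C2 on both sides, directly on an atom whose bonds change: on the left on the imine carbon, on the right on the ring carbon between N1 and C3. That puts it next to N1, one end of the new bond. In the methoxymethyl group the oxygen is the second atom out from C2, with the methylene between them.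

The reaction energies compared are electronic ones, for the gas phase; a reaction energy is, for both members, the difference between the reactant and the product, each at its lowest located minimum, left-hand side subtracted from right-hand side; reactants and products keep the structures optimised at B3LYP-D3(BJ)/def2-SVP, at whichever level their energy is computed; which member has the lower, that is the more negative, reaction energy is said only for differences above 1.0 kcal/mol.

The methoxymethyl member's reaction energy at B3LYP-D3(BJ)/def2-SVP amounts to -28.2 kcal/mol, the ethyl member's to -26.0 kcal/mol; the methoxymethyl member's reaction energy is the lower of the two, by 2.2 kcal/mol.

At B3LYP-D3(BJ)/def2-TZVP the reaction energy of the methoxymethyl member is -26.1 kcal/mol and that of the ethyl member -23.9 kcal/mol; the difference comes to 2.2 kcal/mol, and the lower value belongs to the methoxymethyl member.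

On paper, the ethyl member's reaction forwards and the methoxymethyl member's backwards add up to an exchange, whose energy is the ethyl member's reaction energy less the methoxymethyl member's.

Between B3LYP-D3(BJ)/def2-SVP and B3LYP-D3(BJ)/def2-TZVP the shifts in reaction energy are +2.1 kcal/mol for the methoxymethyl member, +2.1 kcal/mol for the ethyl member: the difference stays at +2.2 kcal/mol, the same to the tenth.

For this class the count runs over 31 pairs, which draw on 31 reactions: the median sizes are 2.3 kcal/mol for the shift of a reaction energy and 0.3 kcal/mol for the change of a difference; in eight pairs out of ten the change stays at 0.8 kcal/mol or less; for the 23 pairs that can be ranked at B3LYP-D3(BJ)/def2-SVP, the ranking at B3LYP-D3(BJ)/def2-TZVP is the same in 23, reversed in none and too close to call in none; this pair is part of that count.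

In the case of one more pair from this class, the difference at B3LYP-D3(BJ)/def2-TZVP can be put equal to the one at B3LYP-D3(BJ)/def2-SVP, a rule that is off by 0.8 kcal/mol or less eight times out of ten; the ranking is kept in 23 of 23 ranked pairs; one reaction energy alone shifts by 2.3 kcal/mol in the median, at least double the 0.3 kcal/mol of a difference; agreement between the two settings is counted; the accuracy of either level is a separate matter.

In this pair the difference is the same to the tenth at both settings, within the rule's 0.8 kcal/mol; at B3LYP-D3(BJ)/def2-SVP as at B3LYP-D3(BJ)/def2-TZVP, the lower reaction energy belongs to the methoxymethyl member.

How often such an estimate holds was counted on some computed cases of the class; for further cases it may hold less often.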